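In `C[Se@@:9](=[O:8])[CH2:4]/[CH:1]=[CH:6]/c1ccccc1` the selenium atom Se9 carries three groups as drawn: a methyl group, the doubly bonded oxygen O8 and the methylene carbon C4. Its configuration is drawn as defined. C4 is joined to C1, and C1 is joined to C6 by a double bond drawn trans, with C4 at one end of that unit and the phenyl group at the other. C6 carries one hydrogen and the phenyl ring, and the six carbons of that ring stand outside the bonds that change. The reaction as a whole is `C[Se@@:9](=[O:8])[CH2:4]/[CH:1]=[CH:6]/c1ccccc1>>C[Se:9][O:8][C@@H:6](c1ccccc1)[CH:1]=[CH2:4]`. The step drawn here, read from left to right, is a [2,3]-sigmatropic rearrangement of an allylic sulfoxide or selenoxide (the Mislow-Evans type). In the reactant, O8, Se9, C4, C1 and C6 make up an open chain, with O8 at one end and C6 at the other. The two ends of this chain become bonded: the C6-O8 bond forms. The C4-Se9 bond breaks in the same step. The C1-C4 bond rises to a double bond, the C6-C1 bond drops to a single bond, and the Se9-O8 bond drops to a single bond. At the saddle point the reacting atoms form a ring of five atoms. In the product, `[CH2:4]=[CH:1][C@@H:6]([O:8][Se:9]C)c1ccccc1`, C6 bears O8, the phenyl group, one hydrogen and C1, and it is drawn as a stereocentre; C4 is now a methylene end, doubly bonded to C1; and Se9 bears the methyl group and O8. Barriers from the reactant at its lowest located minimum, in electronic energy, in the gas phase, on geometries optimised at B3LYP-D3(BJ)/def2-SVP. -1.2 kcal/mol: by so much this step's barrier moves from B3LYP/def2-SVP, 9.5 kcal/mol, to B3LYP-D3(BJ)/def2-SVP, 8.3 kcal/mol. For that change the class's median is -0.8 kcal/mol over 63 steps computed alike; eight of ten lie between -1.4 kcal/mol and 0.0 kcal/mol; this step lies inside that span. The barrier at B3LYP/def2-SVP with the class's median added came within 0.8 kcal/mol of the barrier at B3LYP-D3(BJ)/def2-SVP in eight of ten or more of these steps: allow for as much on a next step of the class. On this step itself 9.5 kcal/mol with the median added gives 8.7 kcal/mol, 0.4 kcal/mol from the 8.3 kcal/mol at B3LYP-D3(BJ)/def2-SVP: within that allowance; without the median added the miss is 1.2 kcal/mol; this step is one of the 63 steps counted.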